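`C[C:8]1=[CH:3][CH:4]=[CH:9]C1.FC[CH:7]=[O:2]`

What does putting methoxy in place of methyl on C8 do to this step? The methyl member, as drawn: `C[C:8]1=[CH:3][CH:4]=[CH:9]C1.FC[CH:7]=[O:2]>>C[C@@:8]12C[C@@H:9]([CH:4]=[CH:3]1)[C@@H:7](CF)[O:2]2`. The methoxy member starts from `COC1=CC=CC1` in place of `CC1=CC=CC1`, and the partner in both is the aldehyde `O=CCF`. Nothing else differs.

Reading the drawing, C9-C7 forms and C8-O2 forms, C4-C3 rises to a double bond, and C3-C8, C9-C4 and C7-O2 each drop to a single bond. The changed group sits directly on C8, an atom that takes on a new bond, the one to O2 of the aldehyde. C9, at the other end of the diene, takes on the new bond to C7.

Open points, to keep in view: Does the barrier move, and in which direction? Which of the two new bonds stands further along in each member? How evenly do they change? What charge sits on C8 and on O2? Where does the step end?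

Barrier to begin with. Here the level is ωB97M-V/def2-TZVP//B3LYP-D3(BJ)/def2-SVP in the gas phase, energies are told in electronic energy and a barrier is measured from the separated molecules, save where something else is named. For this pair, from the methyl member to the methoxy member the barrier in electronic energy above the separated molecules at ωB97M-V/def2-TZVP//B3LYP-D3(BJ)/def2-SVP in the gas phase goes down by 3.2 kcal/mol, from 13.2 kcal/mol to 10.0 kcal/mol.

Now the transition states. The bond orders are of Wiberg's kind, in the IAO basis and the charges are IAO charges, at B3LYP-D3(BJ)/def2-SVP. The group stands on C8, and the new bond at that atom is C8-O2. How does it compare with C9-C7? C9-C7 is further along than C8-O2 at the transition state of the methyl member, and at the transition state of the methoxy member, C9-C7 is further along than C8-O2. On how evenly the bonds change, the synchronicity at the transition state of the methoxy member, 0.61, is smaller than that at the transition state of the methyl member, 0.74.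

And the atom that carries the group? The charge on C8 at the transition state of the methyl member, 0.16 e, is more negative than that at the transition state of the methoxy member, 0.32 e. Its new partner gets the same look: the charge on O2 at the transition state of the methoxy member, -0.54 e, is more negative than that at the transition state of the methyl member, -0.50 e. For the remaining readings, the two members are about the same in the mean share of their change in bond order that the two forming bonds have made, the charge on C9 and the charge on C7, all at the transition state.

As for where the step ends, the reaction energy in electronic energy between the separate, relaxed molecules of the two sides at ωB97M-V/def2-TZVP//B3LYP-D3(BJ)/def2-SVP in the gas phase for the methyl member, -17.0 kcal/mol, and that for the methoxy member, -17.2 kcal/mol, are about the same.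

One further look at the barriers: the barrier in electronic energy above the separated molecules at B3LYP-D3(BJ)/def2-SVP in the gas phase for the methyl member, 9.2 kcal/mol, is higher than that for the methoxy member, 6.1 kcal/mol.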